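`C[C:1]1=[CH:5][CH:4]=[CH:9]C1.C[C:2]#[C:7]C#N`

Six atoms form the ring at the saddle point in which the bonds change: C1, C5, C4, C9, C2 and C7 of the reaction `C[C:1]1=[CH:5][CH:4]=[CH:9]C1.C[C:2]#[C:7]C#N>>C[C@@:1]12C[C@@H:9]([CH:4]=[CH:5]1)[C:2](C)=[C:7]2C#N`.

As drawn, from left to right, this step is a Diels-Alder reaction with an alkyne as the dienophile.

What can be read off the drawing? The diene carries a methyl group on C1, and a methylene carbon joins C1 to C9 in the five-membered ring. The alkyne carries a methyl group on C2 and the cyano group on C7. C1-C7 and C9-C2 are the two new bonds. C5-C4 rises to a double bond, while C1-C5 and C4-C9 each drop to a single bond. The triple bond C7-C2 becomes a double bond. In the product, the methylene carbon bridges C1 and C9.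

How high is the barrier at the level where the geometries were found? The saddle point and the minima on both sides were optimised at B3LYP-D3(BJ)/def2-SVP, and each remaining level here is a single point on those geometries. The level is B3LYP-D3(BJ)/def2-SVP in the gas phase, the energies are given in electronic energy and a barrier is counted from the separated molecules, unless something else is named. The calculation arrives at a barrier that comes to 11.3 kcal/mol in electronic energy above the separated molecules at B3LYP-D3(BJ)/def2-SVP in the gas phase. The step has a reaction energy that comes to -35.2 kcal/mol in electronic energy between the separate, relaxed molecules of the two sides at B3LYP-D3(BJ)/def2-SVP in the gas phase.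

What does a change of basis set give, with the functional kept? On those geometries the calculation yields a barrier that comes to 14.5 kcal/mol in electronic energy above the separated molecules at B3LYP-D3(BJ)/def2-TZVP//B3LYP-D3(BJ)/def2-SVP in the gas phase. Beside it stands a reaction energy that comes to -29.4 kcal/mol in electronic energy between the separate, relaxed molecules of the two sides at B3LYP-D3(BJ)/def2-TZVP//B3LYP-D3(BJ)/def2-SVP in the gas phase. With B3LYP-D3(BJ)/def2-SVP as the reference, B3LYP-D3(BJ)/def2-TZVP//B3LYP-D3(BJ)/def2-SVP gives a barrier, counted from the separated molecules, that is 3.2 kcal/mol higher, in electronic energy in the gas phase.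

And what comes from the undamped, dispersion-free name on the list, B3LYP/6-31G(d)? Those structures give a barrier that comes to 19.2 kcal/mol in electronic energy above the separated molecules at B3LYP/6-31G(d)//B3LYP-D3(BJ)/def2-SVP in the gas phase. The two sides of the step are separated by a reaction energy that comes to -26.9 kcal/mol in electronic energy between the separate, relaxed molecules of the two sides at B3LYP/6-31G(d)//B3LYP-D3(BJ)/def2-SVP in the gas phase. With B3LYP-D3(BJ)/def2-SVP as the reference, B3LYP/6-31G(d)//B3LYP-D3(BJ)/def2-SVP gives a barrier, counted from the separated molecules, that is 7.9 kcal/mol higher, in electronic energy in the gas phase.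

Which numbers belong to the remaining level, ωB97X-D/6-311+G(d,p), with its own functional and its own basis set? On those geometries the saddle point lies at a barrier that comes to 17.7 kcal/mol in electronic energy above the separated molecules at ωB97X-D/6-311+G(d,p)//B3LYP-D3(BJ)/def2-SVP in the gas phase. The step comes out with a reaction energy that comes to -37.9 kcal/mol in electronic energy between the separate, relaxed molecules of the two sides at ωB97X-D/6-311+G(d,p)//B3LYP-D3(BJ)/def2-SVP in the gas phase. With B3LYP-D3(BJ)/def2-SVP as the reference, ωB97X-D/6-311+G(d,p)//B3LYP-D3(BJ)/def2-SVP gives a barrier, counted from the separated molecules, that is 6.4 kcal/mol higher, in electronic energy in the gas phase.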